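The forecaster thought of two plain imines on seeing these structures. I write the reaction down before anything else: `C/[CH:8]=[N:7]/[CH2:9]C.[H]/[N:5]=[CH:2]/C>>C[CH:2]([NH2:5])[CH:8](C)/[N:7]=[CH:9]\C`. Partner A is `[H]/[N:5]=[CH:2]/C`, which bears C2 and N5, and partner B is `C/[CH:8]=[N:7]/[CH2:9]C`, which bears H9, N7, C8 and C9.

I read the bonds off the drawing. C8 of partner B joins C2 of partner A, so C8-C2 forms. H9 is bonded to C9 on the left and to N5 on the right, so C9-H9 breaks and N5-H9 forms. That makes two bonds formed and one broken. C2-N5 drops to a single bond. C8-N7 drops to a single bond as well. C9-N7 rises to a double bond. The atoms involved are C2, N5, H9, C9, N7 and C8. They form a ring of six atoms at the transition state. I commit to that ring and move on.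

The forecaster reasoned that this would be an ene-type step. It thought partner A would serve as the enophile and partner B as the ene component. It judged the step demanding. The forecaster argued that partner A would offer no strong electron withdrawal to lower its pi system. It reasoned that the C9-H9 bond should be fairly strong. It expected the neighbouring nitrogen to weaken that bond only modestly. It expected a barrier in the range of thermal pericyclic steps between unactivated partners. The forecaster pictured the usual ene geometry at the transition state. It expected the new C8-C2 bond to be still long there. It expected H9 to lie roughly midway between C9 and N5. It reasoned that every bond change should be partial and none complete, so the transition state should sit centrally between reactants and product.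

Now I turn to the optimised structure, and I take the carbon-carbon contact to begin with. The structure has a C8-C2 distance of 2.37 Å at the transition state. The forecast of 2.15 Å for C8-C2 came out 0.22 Å too short. I set beside it a C8-C2 distance of 1.56 Å at the product end of the path.

Next I follow the hydrogen to its new partner. The calculation places it with an N5-H9 distance of 1.24 Å at the transition state. The forecast of 1.35 Å for N5-H9 came out 0.11 Å too long. The end of that journey is an N5-H9 distance of 1.02 Å at the product end of the path. On the carbon side I note a C9-H9 distance of 1.10 Å at the reactant end of the path. Then comes a C9-H9 distance of 1.45 Å at the transition state.

I want a measure of how far each bond has come. Bond orders are Wiberg bond orders in the IAO basis and charges are IAO charges, at B3LYP-D3(BJ)/def2-SVP. The bonds that form or break appear as C8-C2 with a bond order of 0.28 at the transition state, N5-H9 with a bond order of 0.52 and C9-H9 with a bond order of 0.37. The ring also holds C2-N5 with a bond order of 1.51, C9-N7 with a bond order of 1.32 and C8-N7 with a bond order of 1.57. I turn those orders into progress, one bond at a time. C8-C2 has covered 29% of the way to its product bond order. N5-H9 has covered 56% of the way to its product bond order. C9-H9 has covered 60% of the way to its product bond order. The three forming and breaking bonds have made 49% of their change in bond order on average. The same structure gets a synchronicity of 0.80 at the transition state. The blind forecast that the transition state would be central holds: the transition state is central. The path runs in one stage.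

Charge comes next, and I stay with the hydrogen in transit. I read a charge of 0.15 e on H9 at the reactant end of the path, and then a charge of 0.20 e on H9 at the transition state. Across the two molecules I find a net charge of 0.02 e on partner A at the transition state and a net charge of -0.02 e on partner B at the transition state.

Now the energy. What follows is electronic energy at M06-2X/def2-TZVP on geometries from B3LYP-D3(BJ)/def2-SVP in the gas phase wherever nothing else is named, with each barrier counted from the separated molecules. I start with the frontier orbitals. The gap from the HOMO of partner A to the LUMO of partner B at B3LYP-D3(BJ)/def2-SVP, 7.3 eV, is larger than the gap from the HOMO of partner B to the LUMO of partner A at B3LYP-D3(BJ)/def2-SVP, 6.5 eV. What does each partner pay to reach its shape at the saddle point? The electronic distortion energy of partner A at B3LYP-D3(BJ)/def2-SVP in the gas phase, 6.3 kcal/mol, is smaller than that of partner B, 38.1 kcal/mol. The two distorted molecules then meet with an electronic interaction energy of -19.7 kcal/mol between the two distorted partners at the transition state at B3LYP-D3(BJ)/def2-SVP in the gas phase. The 6.3 kcal/mol of electronic energy to distort partner A, the 38.1 kcal/mol of electronic energy to distort partner B and the electronic interaction energy of -19.7 kcal/mol between them add up to the barrier of 24.7 kcal/mol in electronic energy above the separated molecules at B3LYP-D3(BJ)/def2-SVP in the gas phase.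

One number remains, the climb itself. My final figure is a barrier of 32.3 kcal/mol in electronic energy above the separated molecules at M06-2X/def2-TZVP//B3LYP-D3(BJ)/def2-SVP in the gas phase. The blind forecast of 34.0 kcal/mol for the barrier in electronic energy above the separated molecules at M06-2X/def2-TZVP//B3LYP-D3(BJ)/def2-SVP in the gas phase came out 1.7 kcal/mol too high, which counts as a hit.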